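Look first at what hangs on the reacting atoms in `C1COC([C:6]([CH2:2][O:3][CH:8]=[CH2:9])=[CH2:5])O1`. C6, the middle carbon of the allyl part, carries a five-membered acetal ring with two oxygens in it. That is the one substituent on the whole reacting stretch. C5 is a bare methylene end, C2 is a plain methylene joined to O3, and the vinyl group on the other side of O3, made of C8 and C9, has nothing on it either.

This is an allyl vinyl ether set up for a Claisen rearrangement, and the drawn product is `C=C(CCC=O)C1OCCO1`, an aldehyde that keeps the acetal. The whole change is `C1COC([C:6]([CH2:2][O:3][CH:8]=[CH2:9])=[CH2:5])O1>>C1COC([C:6](=[CH2:2])[CH2:5][CH2:9][CH:8]=[O:3])O1`. C9-C5 forms and O3-C2 breaks. C8-O3 rises to a double bond, the aldehyde carbonyl, and C2-C6 rises to a double bond too. C9-C8 drops to a single bond, and so does C6-C5.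

There is no fork in the bonds: both routes make and break exactly these. The fork lies in the shape. The six atoms C2, O3, C8, C9, C5 and C6 form a ring at the transition state, and one path goes through a chair, the other through a boat. Reactant and product are the same on both.

From the structures alone, the forecaster reasoned that the ends of the ring would carry nothing to set the two shapes apart. It judged that the acetal ring on C6 would be a spectator, since a group on the middle allyl carbon should point outward in both shapes. The forecaster expected that the built-in preference of this kind of transition state would decide. In the chair the two three-atom fragments should sit staggered, while in the boat they should lie face to face; the forecaster also pictured the lone pairs on O3 repelling the forming bond in the boat, which is probably mistaken, since O3 lies across the ring from that bond in both shapes. The forecaster expected that the chair path would have the lower barrier, and it guessed a gap of the size usual for an open-chain system with nothing in the way.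

Barriers are counted from the reactant at its lowest located minimum; unless something else is named they are given in electronic energy, in the gas phase, at ωB97M-V/def2-TZVP//B3LYP-D3(BJ)/def2-SVP. The blind forecast that the chair path would have the lower barrier holds: the barrier in electronic energy above the reactant at its lowest located minimum at ωB97M-V/def2-TZVP//B3LYP-D3(BJ)/def2-SVP in the gas phase on the chair path, 31.9 kcal/mol, is lower than that on the boat path, 36.6 kcal/mol. As to the size of the gap, the blind forecast of 5.5 kcal/mol for the gap by which the chair path would lie below the other, both barriers taken in electronic energy above the reactant at its lowest located minimum at ωB97M-V/def2-TZVP//B3LYP-D3(BJ)/def2-SVP in the gas phase, came out 0.8 kcal/mol too large, which counts as a hit.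

For the two saddle points, the barrier in electronic energy above the reactant at its lowest located minimum at ωB97M-V/def2-TZVP//B3LYP-D3(BJ)/def2-SVP in the gas phase of the boat path lies 4.7 kcal/mol above that of the chair path. The chair path is favoured over the boat path, of the paths computed.

Now to the transition states themselves. By bond order is meant the Wiberg bond order in the IAO basis, at B3LYP-D3(BJ)/def2-SVP. Along the reaction, the transition state is central in both paths. Now take O3-C2 and C9-C5 on each path. At the chair transition state, C9-C5 is less advanced than O3-C2, and O3-C2 is further along than C9-C5 at the boat transition state. Set against each other, the two paths are about the same in the mean share of their change in bond order that the two forming and breaking bonds have made, the share of its change in bond order that C9-C5 has made, the share of its change in bond order that O3-C2 has made and the synchronicity, all at the transition state.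

On the product side, the reaction energy in electronic energy between the separate, relaxed molecules of the two sides at ωB97M-V/def2-TZVP//B3LYP-D3(BJ)/def2-SVP in the gas phase on the chair path, -18.1 kcal/mol, and that on the boat path, -18.1 kcal/mol, are about the same. For a second pair of barriers, the barrier in electronic energy above the reactant at its lowest located minimum at B3LYP-D3(BJ)/def2-SVP in the gas phase on the chair path, 25.6 kcal/mol, is lower than that on the boat path, 31.3 kcal/mol.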